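In the ylide `C/[N+:7]([CH2-:3])=[CH:1]/C#N` the positively charged nitrogen N7 carries a methyl group and lies between two carbon termini: C3, a methylene end drawn with the negative charge, and C1, which bears a cyano group. In the alkene `C/[CH:2]=[CH:8]/[N+](=O)[O-]` C2 carries a methyl group and C8 the nitro group. The product `C[N:7]1[CH2:3][C@@H:8]([N+](=O)[O-])[C@H:2](C)[C@H:1]1C#N` is a five-membered ring holding one nitrogen atom. To reach it, C1-C2 forms and C3-C8 forms, and the transition state located for this step has the exo shape.

From the structures alone, the forecaster reasoned that a reactive ylide and an alkene bearing a nitro group should meet with a small orbital gap. It reasoned further that C3 would be the nucleophilic end, and that its pairing with the nitro-bearing C8 should cost some stabilisation. The forecaster concluded that the barrier should be clearly above zero. For the reaction energy, the forecaster argued that two new carbon-carbon single bonds would replace one alkene pi bond and the delocalisation of a high-energy ylide, so that the adduct should lie well below the starting molecules.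

A convention is needed at this point: energies are given in electronic energy at ωB97M-V/def2-TZVP//B3LYP-D3(BJ)/def2-SVP in the gas phase, unless something else is named, and a barrier is counted from the separated molecules. For this saddle point the calculation gives a barrier of 0.8 kcal/mol in electronic energy above the separated molecules at ωB97M-V/def2-TZVP//B3LYP-D3(BJ)/def2-SVP in the gas phase. On the height of the saddle point, the blind forecast of 10.0 kcal/mol for the barrier in electronic energy above the separated molecules at ωB97M-V/def2-TZVP//B3LYP-D3(BJ)/def2-SVP in the gas phase lies 9.2 kcal/mol over the calculated value. The ring closure itself comes with a reaction energy of -63.0 kcal/mol in electronic energy between the separate, relaxed molecules of the two sides at ωB97M-V/def2-TZVP//B3LYP-D3(BJ)/def2-SVP in the gas phase. The blind forecast of -43.0 kcal/mol for the reaction energy in electronic energy between the separate, relaxed molecules of the two sides at ωB97M-V/def2-TZVP//B3LYP-D3(BJ)/def2-SVP in the gas phase lies 20.0 kcal/mol over the calculated value.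

The same saddle point can be quoted in other kinds of energy. Zero-point energy is the vibrational energy that a molecule keeps even in its lowest vibrational state. With it included, one obtains a barrier of 2.6 kcal/mol in electronic energy with zero-point energy above the separated molecules at ωB97M-V/def2-TZVP//B3LYP-D3(BJ)/def2-SVP in the gas phase. The enthalpy version is a barrier of 1.9 kcal/mol in enthalpy above the separated molecules at ωB97M-V/def2-TZVP//B3LYP-D3(BJ)/def2-SVP in the gas phase. The harmonic free energy yields a barrier of 16.1 kcal/mol in free energy (harmonic, 1 atm) above the separated molecules at ωB97M-V/def2-TZVP//B3LYP-D3(BJ)/def2-SVP in the gas phase, and for that change of kind going from electronic energy to free energy (harmonic, 1 atm) at B3LYP-D3(BJ)/def2-SVP in the gas phase raises the barrier, counted from the separated molecules, by 15.3 kcal/mol. Treating the low modes differently leads to a barrier of 16.3 kcal/mol in free energy (low modes after Grimme, 1 atm) above the separated molecules at ωB97M-V/def2-TZVP//B3LYP-D3(BJ)/def2-SVP in the gas phase. The other standard state corresponds to a barrier of 14.2 kcal/mol in free energy (harmonic, 1 M) above the separated molecules at ωB97M-V/def2-TZVP//B3LYP-D3(BJ)/def2-SVP in the gas phase.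

Next comes the level of theory, on unchanged geometries: the barrier in electronic energy above the separated molecules in the gas phase, always with the saddle point and the minima on both sides as optimised at B3LYP-D3(BJ)/def2-SVP, comes to -2.6 kcal/mol at B3LYP-D3(BJ)/def2-SVP, -3.1 kcal/mol at M06-2X/6-31G(d), -0.7 kcal/mol at ωB97X-D/def2-SVP and 0.8 kcal/mol at ωB97M-V/def2-TZVP. Referred to the level of the geometry, set against B3LYP-D3(BJ)/def2-SVP, M06-2X/6-31G(d)//B3LYP-D3(BJ)/def2-SVP moves the barrier, counted from the separated molecules, by 0.4 kcal/mol, which counts as about the same, both in electronic energy in the gas phase. For the third functional, set against B3LYP-D3(BJ)/def2-SVP, ωB97X-D/def2-SVP//B3LYP-D3(BJ)/def2-SVP raises the barrier, counted from the separated molecules, by 1.9 kcal/mol, both in electronic energy in the gas phase.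

The continuum media come last. For acetonitrile, going from the gas phase to a conductor-like polarizable continuum model of acetonitrile at B3LYP-D3(BJ)/def2-SVP, in electronic energy, moves the barrier, counted from the separated molecules, by 0.8 kcal/mol, which counts as about the same, and with the second model going from the gas phase to the SMD (solvation model based on density) continuum model of acetonitrile at B3LYP-D3(BJ)/def2-SVP, in electronic energy, moves the barrier, counted from the separated molecules, by 0.4 kcal/mol, which counts as about the same. For toluene, going from the gas phase to a conductor-like polarizable continuum model of toluene at B3LYP-D3(BJ)/def2-SVP, in electronic energy, moves the barrier, counted from the separated molecules, by 0.3 kcal/mol, which counts as about the same. With the density-based model of toluene, going from the gas phase to the SMD (solvation model based on density) continuum model of toluene at B3LYP-D3(BJ)/def2-SVP, in electronic energy, raises the barrier, counted from the separated molecules, by 1.1 kcal/mol.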